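An alkene pushing its way into a single bond between two carbons: the forecaster thought of exactly that on seeing the structures. I lay the case out for myself. The whole step is `C#[C:7][C:8](N)=O.C/[CH:9]=[CH:6]\C>>C#[C:7][C@@H:9](C)[C@@H:6](C)[C:8](N)=O`. To name the players, partner A is `C#[C:7][C:8](N)=O`, which bears C7 and C8, and partner B is `C/[CH:9]=[CH:6]\C`, which bears C6 and C9. I read the drawn structures. In partner A, C7 is the inner alkyne carbon and C8 is the carbonyl carbon of the amide group. In partner B, C6 and C9 are the two alkene carbons, and each bears a methyl group. The bond C9-C7 forms. The bond C6-C8 forms. The bond C8-C7 breaks. The bond C9-C6 drops to a single bond. The four reacting atoms make a ring of four atoms at the transition state.

Now the forecast, step by step. The forecaster reasoned that a four-centre insertion of this kind would be orbitally unfavourable for a thermal reaction. It reasoned that the bond to be broken should be a reasonably strong one. The forecaster judged that neither end of that bond would become a good cation or anion. It thought that the methyl groups of the alkene would give only weak donation. From all this the forecaster concluded that the barrier should be very high. On geometry, the forecaster pictured a fairly symmetric ring, with both new bonds expected to be still long. It expected the bond to the carbonyl carbon to be the slightly longer of the two, since the forecaster mistakenly thought its orbital to be less directional, when by the usual rule the alkyne carbon's orbital, with more s character, is the less directional one. With a strong bond partly broken and two weak partial bonds, the forecaster concluded that the transition state should lie about midway between the two ends of the path.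

I turn to the calculation. Geometry comes before energy. I take the alkyne side. The optimised saddle point has C9-C7 at 2.00 Å at the transition state. On that distance, the forecast of 2.10 Å for C9-C7 was 0.10 Å too long, which counts as a hit. I commit to that and move to the carbonyl side. There the structure shows C6-C8 at 1.72 Å. The forecast of 2.18 Å for C6-C8 was 0.46 Å too long. Set side by side, C9-C7 at the transition state, 2.00 Å, is longer than C6-C8, 1.72 Å. The guess that the bond to the carbonyl carbon would be the longer of the two does not hold. The breaking bond is next. It starts as C8-C7 at 1.47 Å at the reactant end of the path and stands as C8-C7 at 1.66 Å at the transition state.

Next question: which way does charge move between the two molecules? I need a convention for that: the bond orders are of Wiberg's kind, in the IAO basis and the charges are IAO charges. With it, partner B has given up 0.25 e of charge at the transition state.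

From here on I deal in energies. A word on bookkeeping: energies are given in electronic energy at B3LYP-D3(BJ)/def2-SVP in the gas phase, unless something else is named, and a barrier is counted from the separated molecules. The frontier orbitals can be asked now, and the gap from the HOMO of partner B to the LUMO of partner A, 5.6 eV, is smaller than the gap from the HOMO of partner A to the LUMO of partner B, 8.0 eV.

How high is the climb? The calculation finds a barrier of 72.7 kcal/mol in electronic energy above the separated molecules at B3LYP-D3(BJ)/def2-SVP in the gas phase. For the height, the blind forecast of 75.0 kcal/mol for the barrier in electronic energy above the separated molecules at B3LYP-D3(BJ)/def2-SVP in the gas phase was 2.3 kcal/mol too high.

One thing remains: how far has each bond come at the top? I go through them one at a time. On the carbonyl side, C6-C8 has made 74% of its change in bond order at the transition state. On the alkyne side, C9-C7 has made 35% of its change in bond order. For the bond that is given up, C8-C7 has made 30% of its change in bond order. As to sequence, along the path C6-C8 changes before C9-C7, and the path runs in one stage. I also note a synchronicity of 0.71 at the transition state. Over the whole set, on average the three forming and breaking bonds stand at 46% of their change in bond order at the transition state. On where the saddle point lies along the path, the blind forecast that the transition state would be central holds: the transition state is central.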